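`CC[C@@:4](c1cccnc1)([C:2](=[O:1])[O-:5])[N+:9](=O)[O-]`

One bond has to break and none has to form between atoms that stood apart: C2-C4 is lost in `CC[C@@:4](c1cccnc1)([C:2](=[O:1])[O-:5])[N+:9](=O)[O-]>>CC[C:4](c1cccnc1)=[N+:9]([O-])[O-].[C:2](=[O:1])=[O:5]`. The step drawn here, read from left to right, is a loss of carbon dioxide from a nitroacetate anion.

Take the left side atom by atom. C4 carries four groups: an ethyl chain, a pyridine ring joined through a ring carbon, the nitro group through N9, and the carboxylate carbon C2. C2 in turn holds O1 by a double bond and O5 by a single bond, and O5 bears the formal negative charge. The left side also draws C4 with a fixed configuration; the right side has none.

Now the right side. C4 is tied to N9 by a double bond, and N9 bears a formal positive charge and two oxygens with a formal negative charge each. C2 stands alone with O1 and O5 as carbon dioxide. O5-C2 rises to a double bond. C4-N9 rises to a double bond, and the double bond from N9 to one of its oxygens drops to a single bond. C2 and C4 are the two atoms to keep in view; O5 and N9 are the neighbours whose bonds the drawing changes.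

The drawing names neither a height nor a place on the path. For those only the calculation will do, and nothing is granted ahead of it. A sceptic asks for the convention in advance. Unless the sentence names something else, read every energy as electronic energy at B3LYP-D3(BJ)/ma-def2-SVP (with p functions on hydrogen) in a conductor-like polarizable continuum model of water and every barrier as measured from the minimum at the reactant end of the path; the geometries were optimised in that medium too. The bond orders are of Wiberg's kind, in the IAO basis and the charges are IAO charges. The path has a single stage.

Start with the bond that must go. What length and order does C2-C4 have at a point on the climb? Once 26% of the stretch of the path in which the bonds change lies behind, the electronic energy at B3LYP-D3(BJ)/ma-def2-SVP (with p functions on hydrogen) in a conductor-like polarizable continuum model of water has come to 5.5 kcal/mol above the minimum at the reactant end of the path; C2-C4 measures 1.78 Å (bond order 0.68).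

The summit is the next thing to pin down. Where does the transition state lie? The transition state lies at 59% of the stretch of the path in which the bonds change. How high does it stand? The climb comes out as a barrier of 9.9 kcal/mol in electronic energy above the minimum at the reactant end of the path at B3LYP-D3(BJ)/ma-def2-SVP (with p functions on hydrogen) in a conductor-like polarizable continuum model of water. Beside that figure stands a barrier of 15.1 kcal/mol in electronic energy above the minimum at the reactant end of the path at ωB97M-V/def2-TZVP//B3LYP-D3(BJ)/ma-def2-SVP (with p functions on hydrogen) in a conductor-like polarizable continuum model of water.

A height alone says nothing about the atoms. How far has the breaking bond C2-C4 gone at that saddle point? At the transition state the breaking bond stands at 63% of its change in bond order; under 40% counts as early and over 60% as late, so it is late; the per cent of the stretch measures something else, the place on the way. Which length and order does C2-C4 show there? Once 59% of the stretch of the path in which the bonds change lies behind, the electronic energy at B3LYP-D3(BJ)/ma-def2-SVP (with p functions on hydrogen) in a conductor-like polarizable continuum model of water has come to 9.9 kcal/mol above the minimum at the reactant end of the path; C2-C4 measures 2.14 Å (bond order 0.31).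

From the point at 59% of that stretch the energy has 8.6 kcal/mol yet to fall to the minimum at the product end of the path. The calculation finds a reaction energy that comes to 1.3 kcal/mol in electronic energy between the minima at the two ends of the path at B3LYP-D3(BJ)/ma-def2-SVP (with p functions on hydrogen) in a conductor-like polarizable continuum model of water.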